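Where on its path does the saddle point of the step `C[C:5]#[CH:3].C[BH:8]C>>C/[CH:5]=[CH:3]/[B:8](C)C` lie, and where does that place it among the steps of its class?

The bonds to be made are C3-B8 and C5-H8, and the bond to be broken is B8-H8. The two starting molecules are propyne, `C#CC`, and dimethylborane, `CBC`, and they give the single product `C/C=C/B(C)C`. The step drawn here, read from left to right, is a hydroboration of an alkyne by a free monomeric borane, boron and hydrogen adding to one side over four centres.

In propyne the reacting atoms are the two carbons of the triple bond. C3 is the terminal carbon: its neighbours are C5 and one hydrogen. C5 is the inner carbon: its neighbours are C3 and the carbon of a methyl group. In dimethylborane the boron atom B8 has three neighbours, namely two methyl groups and H8, the one hydrogen on boron.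

The two atoms of the breaking bond go to different carbons of the alkyne. B8 goes to C3, the terminal carbon, and H8 goes to C5, the carbon that bears the methyl group. C3-B8 is a new bond between carbon and boron. C5-H8 is a new bond between carbon and hydrogen. B8-H8 is lost from the borane. C3-C5 is drawn as a triple bond in propyne and as a double bond in the product.

Each atom of the two starting molecules ends up in the product. There, C3 bears its hydrogen and B8, while C5 bears its methyl group and the former H8. B8 again has three neighbours, its two methyl groups and C3. Across the double bond, the product is drawn with B8 and the methyl group of C5 on opposite sides, and with B8 and H8 on the same side.

The groups at the reacting atoms are plain ones in every structure of the step: one hydrogen at C3, one methyl group at C5 and two methyl groups at B8.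

Counted from the complex of the two partners, the energies are electronic, at B3LYP-D3(BJ)/def2-SVP in the gas phase; how far a bond has come is measured by the share made of its change in Wiberg bond order from end to end of the path. 5.2 kcal/mol is the barrier, -48.9 kcal/mol the reaction energy. At the saddle point C3-B8 measures 1.75 Å (bond order 0.58), C5-H8 measures 1.84 Å (bond order 0.13) and B8-H8 measures 1.25 Å (bond order 0.76). There the three forming and breaking bonds have come 29% of their way on the mean; in its class, 92 steps computed alike, the median is 28% and eight of ten lie between 21% and 34%: this step lies inside that span. Halved at the median of their reaction energies, -48.9 kcal/mol, these steps show a median of 26% at the saddle points of the more downhill half and of 29% in the other half: 3 points apart, the more downhill half the less far along, but step by step the tie is weak (a correlation of +0.27 between reaction energy and progress; under +0.50): in this class the two halves do not part clearly; this step is of the more downhill half. Beside two other classes computed alike, from the most downhill on, each with its median reaction energy and the median of how far the bonds have come at its saddle points: this step's class, 92 steps: -48.9 kcal/mol, 28%; a gas-phase four-centre addition of a single alcohol molecule across the carbonyl group of a ketene, 30 steps: -10.6 kcal/mol, 49%; an uncatalysed transfer of two hydrogens from an alcohol to an imine, 92 steps: +4.0 kcal/mol, 51%. On a next step of this step's class allow for 7 points to either side of the class's median: eight of ten or more of its steps lie within that.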